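Student: How high is the barrier of this step, and how far does the number differ from level to level?

Tutor: Begin with the structures: `CC(=O)O/[CH:5]=[CH:1]/[CH:9]=[CH:7]/C.C/[CH:6]=[CH:4]\C=O>>CC(=O)O[C@H:5]1[CH:1]=[CH:9][C@@H:7](C)[C@H:4](C=O)[C@@H:6]1C`. On the left, C5 carries the acetoxy group through its oxygen and stands at one end of the chain C5, C1, C9, C7, and C7 at the other end carries a methyl group. C1 and C9 carry hydrogen alone. In the partner, C4 carries the formyl group and C6 carries a methyl group. Two bonds form, C7-C4 and C5-C6, and they close a ring of six carbons: C5, C1, C9, C7, C4 and C6. In the same step C9-C1 rises to a double bond, while C7-C9, C1-C5 and C4-C6 each drop to a single bond.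

The step drawn here, read from left to right, is a Diels-Alder reaction.

The saddle point and the minima on both sides were optimised at B3LYP-D3(BJ)/def2-SVP, and every other level below is a single point on those geometries. At the saddle point the reacting atoms form a ring of six atoms, and the transition state is exo. Now your question, in two parts. How high is the barrier at the geometry's own level? And what does each other level give for the barrier and the reaction energy?

Unless something else is named, barriers are counted from the separated molecules and given in electronic energy, in the gas phase, at B3LYP-D3(BJ)/def2-SVP. The step has a barrier that comes to 15.4 kcal/mol in electronic energy above the separated molecules at B3LYP-D3(BJ)/def2-SVP in the gas phase. Between its two sides the calculation finds a -40.4 kcal/mol reaction energy in electronic energy between the separate, relaxed molecules of the two sides at B3LYP-D3(BJ)/def2-SVP in the gas phase.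

Next come three levels that share one functional, each with its own basis set. The first of them yields a barrier that comes to 17.3 kcal/mol in electronic energy above the separated molecules at M06-2X/6-31G(d)//B3LYP-D3(BJ)/def2-SVP in the gas phase, and going from B3LYP-D3(BJ)/def2-SVP to M06-2X/6-31G(d)//B3LYP-D3(BJ)/def2-SVP, in electronic energy in the gas phase, raises the barrier, counted from the separated molecules, by 1.9 kcal/mol. For the step as a whole it has a -48.3 kcal/mol reaction energy in electronic energy between the separate, relaxed molecules of the two sides at M06-2X/6-31G(d)//B3LYP-D3(BJ)/def2-SVP in the gas phase.

The second of the three yields a barrier that comes to 18.6 kcal/mol in electronic energy above the separated molecules at M06-2X/6-311+G(d,p)//B3LYP-D3(BJ)/def2-SVP in the gas phase, and going from B3LYP-D3(BJ)/def2-SVP to M06-2X/6-311+G(d,p)//B3LYP-D3(BJ)/def2-SVP, in electronic energy in the gas phase, raises the barrier, counted from the separated molecules, by 3.2 kcal/mol. Its figure for the whole step is a -45.7 kcal/mol reaction energy in electronic energy between the separate, relaxed molecules of the two sides at M06-2X/6-311+G(d,p)//B3LYP-D3(BJ)/def2-SVP in the gas phase.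

The third yields a barrier that comes to 20.9 kcal/mol in electronic energy above the separated molecules at M06-2X/def2-TZVP//B3LYP-D3(BJ)/def2-SVP in the gas phase, and going from B3LYP-D3(BJ)/def2-SVP to M06-2X/def2-TZVP//B3LYP-D3(BJ)/def2-SVP, in electronic energy in the gas phase, raises the barrier, counted from the separated molecules, by 5.5 kcal/mol. Beside it stands a -42.5 kcal/mol reaction energy in electronic energy between the separate, relaxed molecules of the two sides at M06-2X/def2-TZVP//B3LYP-D3(BJ)/def2-SVP in the gas phase.

Two levels remain, and they share a different functional. One of them yields a barrier that comes to 21.2 kcal/mol in electronic energy above the separated molecules at ωB97X-D/6-311+G(d,p)//B3LYP-D3(BJ)/def2-SVP in the gas phase, and going from B3LYP-D3(BJ)/def2-SVP to ωB97X-D/6-311+G(d,p)//B3LYP-D3(BJ)/def2-SVP, in electronic energy in the gas phase, raises the barrier, counted from the separated molecules, by 5.8 kcal/mol. For the whole step it has a -45.6 kcal/mol reaction energy in electronic energy between the separate, relaxed molecules of the two sides at ωB97X-D/6-311+G(d,p)//B3LYP-D3(BJ)/def2-SVP in the gas phase.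

The other yields a barrier that comes to 23.2 kcal/mol in electronic energy above the separated molecules at ωB97X-D/def2-TZVP//B3LYP-D3(BJ)/def2-SVP in the gas phase, and going from B3LYP-D3(BJ)/def2-SVP to ωB97X-D/def2-TZVP//B3LYP-D3(BJ)/def2-SVP, in electronic energy in the gas phase, raises the barrier, counted from the separated molecules, by 7.8 kcal/mol. Its figure for the whole step is a -42.8 kcal/mol reaction energy in electronic energy between the separate, relaxed molecules of the two sides at ωB97X-D/def2-TZVP//B3LYP-D3(BJ)/def2-SVP in the gas phase.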